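Read from the structures, the reactant `CS[C:3](=[S:5])[O:7][C@@:4](C)(C(C)C)[CH3:9]` has a thiocarbonyl carbon, C3, that bears a methylthio group and is double-bonded to S5. O7 joins C3 to C4, a tertiary carbon with an isopropyl group and two methyl groups; one of these methyl groups is C9, and H9 is one of its hydrogens. The step as drawn is `CS[C:3](=[S:5])[O:7][C@@:4](C)(C(C)C)[CH3:9]>>CS[C:3]([SH:5])=[O:7].CC(C)[C:4](C)=[CH2:9]`. The step drawn here, read from left to right, is a Chugaev elimination. One molecule stands on the left and two stand on the right. One product, `CS[C:3]([SH:5])=[O:7]`, is a carbonyl compound: C3 there carries the methylthio group and a thiol group, whose sulfur is S5 and whose hydrogen is H9. The other product, `CC(C)[C:4](C)=[CH2:9]`, is an alkene with C9 as its methylene end and C4 as its inner alkene carbon. One new bond appears on the product side: H9-S5 forms. Two bonds of the reactant are gone: H9-C9 breaks and C4-O7 breaks. Among the bonds that remain, C9-C4 rises to a double bond, O7-C3 rises to a double bond, and C3-S5 drops to a single bond. At the transition state the reacting atoms form a ring of six atoms. Both reaction energies are taken between the separate, relaxed molecules of the two sides, the reactant side's energy being taken off the product side's; the level is B3LYP-D3(BJ)/def2-SVP in the gas phase, for geometries and harmonic frequencies too; the class is one in which one molecule becomes two; 298.15 K, every species an ideal gas at 1 atm. The electronic reaction energy of this step, 15.0 kcal/mol, becomes -3.2 kcal/mol in free energy: the correction amounts to -18.2 kcal/mol. One molecule ends as two, so vibration has turned into free motion: the entropy term alone comes to -14.4 kcal/mol; beside the entropy term stands -3.8 kcal/mol of zero-point energy and thermal enthalpy. Over 8,144 computed steps of every class in which one molecule becomes two (up to 24 non-hydrogen atoms), -15.1 kcal/mol is the median correction, and from -17.1 kcal/mol to -13.3 kcal/mol lie four in five; for a similar step of a class not counted here: take 15.1 kcal/mol off its electronic reaction energy; margin 2.0 kcal/mol. The margin is too narrow for some kinds of splitting, though, which take off about 18 kcal/mol. For the 152 steps counted in this class alone the correction has a median of -18.1 kcal/mol and spans -19.3 kcal/mol to -17.2 kcal/mol in four cases of five; this step lies inside that range. With the class known, take 18.1 kcal/mol off a further step's electronic reaction energy to get the one in free energy, with a margin of 1.2 kcal/mol (how far that range reaches from its median); the two margins come from how far the corrections scatter; the error of the level itself is in neither. Here the rule by the count of molecules yields -0.1 kcal/mol and the calculation -3.2 kcal/mol: a gap of 3.1 kcal/mol, outside that rule's margin of 2.0 kcal/mol. By the class's rule the estimate is 15.0 kcal/mol less 18.1 kcal/mol, or -3.1 kcal/mol: a gap of 0.1 kcal/mol to the computed -3.2 kcal/mol, inside that rule's margin of 1.2 kcal/mol; the nearer estimate is the class's.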